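The forecaster could see the drawn structures and the list of bonds that change, and no number from any calculation. The reactant is `CC[C@@H](O)CO`, with labels `C[CH2:3][C@@H:5](O)[CH2:7][OH:4]`. The products are `C/[CH:3]=[CH:5]\O`, `[CH2:7]=[O:4]` and `[H][H]`. Read off the drawings, H3 sits on C3 and H4 sits on O4. C3 is bonded to C5, C5 to C7, and C7 to O4. Between reactant and products, C3-H3 breaks, O4-H4 breaks, C5-C7 breaks, and H3-H4 forms. C3-C5 rises to a double bond, and C7-O4 rises to a double bond. The six reacting atoms H3, C3, C5, C7, O4 and H4 close a ring at the transition state.

On the barrier, the forecaster reasoned that joining a hydrogen on carbon with a hydrogen on oxygen would cost a great deal. It reasoned that the hydrogen on C3 has nothing nearby to make it hydride-like. The forecaster thought that compensating bonding would come only late. The hydroxyl group on C5 was expected to help the new double bond somewhat, but the forecaster thought that it would not help the hydrogen on C3 to leave. The forecaster assumed that the method would give rather low barriers, and it reasoned that its figure should be trimmed for that.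

On the geometry, the forecaster expected the carbon skeleton at the saddle point to lean toward the products. It expected the bond from C5 to C7 to be markedly stretched. The forecaster reasoned that O4 would take on carbonyl character and release H4 toward H3, so that the bond from O4 to H4 should be clearly elongated as well. With both breaking bonds stretched, the forecaster judged that the transition state would be late.

The energies at B97-D3/def2-mSVP are electronic energies in the gas phase, each side as the set optimised it, the molecules of a side together as one complex: the energies and the saddle point come from the data set of Grambow, Pattanaik and Green, which checked that the motion of the imaginary mode fits the bonds that change and reports no path followed down from the saddle point. Ours, at B3LYP-D3(BJ)/def2-SVP on the set's geometries, are the bond orders (Wiberg, IAO basis), the IAO charges and any energy named at that level.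

Take the carbon-carbon bond of the ring to begin with. The optimised structures show a C5-C7 distance of 1.53 Å in the reactant and a C5-C7 distance of 2.18 Å at the transition state. For this length, the forecast of 2.00 Å for C5-C7 is 0.18 Å shorter than the calculated value. The hydroxyl hydrogen comes next, with an O4-H4 distance of 0.97 Å in the reactant and an O4-H4 distance of 1.41 Å at the transition state. The forecast of 1.35 Å for O4-H4 is 0.06 Å shorter than the calculated value and counts as a hit. The other two bonds to hydrogen complete the ring at the saddle point, where the calculation finds a C3-H3 distance of 1.59 Å and an H3-H4 distance of 0.86 Å.

How far has each bond come in bond order? For the two breaking bonds to hydrogen, C3-H3 stands at 69% of its change in bond order, and O4-H4 stands at 67% of its change in bond order. For the remaining pair, C5-C7 stands at 61% of its change in bond order, and H3-H4 stands at 58% of its change in bond order. Over the whole set, the four forming and breaking bonds have made 64% of their change in bond order on average. On the position of the saddle point, the blind forecast that the transition state would be late holds: this is a late transition state.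

Now the energies. The step comes out with a 33.4 kcal/mol reaction energy. The way back has a reverse barrier of 38.1 kcal/mol above the products' complex. In the forward direction the data set has a barrier above the reactant that comes to 71.5 kcal/mol. Against that figure, the blind forecast of 88.0 kcal/mol for the barrier lies 16.5 kcal/mol over the calculated value.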